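Two routes lead from this dipole and this alkene to a five-membered ring, so what separates them, and how high is each barrier?

Let us start with what is drawn: `C[N+:3](=[CH2:7])[CH2-:6].CC/[CH:2]=[CH:5]/C>>CC[C@H:2]1[CH2:6][N:3](C)[CH2:7][C@@H:5]1C`. Take the dipole, `C[N+:3](=[CH2:7])[CH2-:6]`. Its central atom N3 carries a methyl group and a plus sign, C7 is double-bonded to N3, and C6 carries the minus sign. Both end carbons, C6 and C7, bear hydrogens and no other group. Now the alkene, `CC/[CH:2]=[CH:5]/C`. It has an ethyl group on C2 and a methyl group on C5, trans across the double bond, with one hydrogen on each of these two carbons.

Now pair the ends. Two bonds form, C7-C5 and C6-C2. C7-N3 drops to a single bond, and C5-C2 drops to a single bond. Trace the atoms round and you get a ring of five atoms: N3 is joined to C6 and C7, C6 to C2, C7 to C5, and C2 to C5. The ethyl group stays on C2, the methyl group stays on C5, and N3 keeps its methyl group.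

Where, then, is the fork? Path 1 and path 2 make the same bonds between the same atoms. They go by different names: path 1 runs through an endo transition state and path 2 through an exo one, with the methyl group on the alkene as the reference. Path 1 ends at `CC[C@H:2]1[CH2:6][N:3](C)[CH2:7][C@@H:5]1C` and path 2 at `CC[C@@H:2]1[CH2:6][N:3](C)[CH2:7][C@H:5]1C`, two drawings that differ in the configuration at both C2 and C5. These are mirror images, and the hand drawn is arbitrary: each path gives both enantiomers.

What would one expect from the structures alone? The forecaster reasoned that changing the approach would merely exchange the ethyl and methyl groups between an inward and an outward position. The forecaster judged that an ethyl group in place of a methyl group would make a very small difference there. The forecaster expected that the two barriers would be essentially equal.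

One convention for the energies: unless something else is named, barriers are counted from the separated molecules and given in electronic energy, in the gas phase, at ωB97M-V/def2-TZVP//B3LYP-D3(BJ)/def2-SVP. For the heights themselves, the blind forecast that the two barriers would come out about the same holds: the barrier in electronic energy above the separated molecules at ωB97M-V/def2-TZVP//B3LYP-D3(BJ)/def2-SVP in the gas phase on path 1, 2.1 kcal/mol, and that on path 2, 2.1 kcal/mol, are about the same. The barrier in electronic energy above the separated molecules at ωB97M-V/def2-TZVP//B3LYP-D3(BJ)/def2-SVP in the gas phase of path 2 and that of path 1 lie 0.0 kcal/mol apart, which counts as about the same. Path 2 and path 1 lie too close to name a winner.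

Next, look inside the transition states and ask how far the two new bonds have got on each path. A word on the yardstick: the bond orders are of Wiberg's kind, in the IAO basis, at B3LYP-D3(BJ)/def2-SVP. At the transition state of path 1, C7-C5 and C6-C2 are about equally far along, and C6-C2 and C7-C5 are about equally far along at the transition state of path 2. Set side by side, the two paths are about the same in the mean share of their change in bond order that the two forming bonds have made, the share of its change in bond order that C7-C5 has made, the share of its change in bond order that C6-C2 has made and the synchronicity, all at the transition state. And where on the road from the starting molecules to the ring do these saddle points stand? The transition state is early in both paths.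

A further pair of barriers comes from the method that gave the geometries. The barrier in electronic energy above the separated molecules at B3LYP-D3(BJ)/def2-SVP in the gas phase on path 1, -1.2 kcal/mol, and that on path 2, -1.2 kcal/mol, are about the same. Last, compare the two ends of the paths, the separate molecules and the rings. The reaction energy in electronic energy between the separate, relaxed molecules of the two sides at ωB97M-V/def2-TZVP//B3LYP-D3(BJ)/def2-SVP in the gas phase on path 1, -73.1 kcal/mol, and that on path 2, -73.1 kcal/mol, are about the same.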